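Which goes first when this alcohol meets this carbonyl oxide: the hydrogen, or the new carbon-oxygen bond? The step as drawn is `c1cc([C:2](c2ccoc2)=[O+:9][O-:5])co1.FC(F)C[OH:6]>>FC(F)C[O:6][C:2](c1ccoc1)(c1ccoc1)[O:9][OH:5]`. The step drawn here, read from left to right, is an addition of the O-H bond of a single water or alcohol molecule across a carbonyl oxide, computed in the gas phase. Partner A is `[O-:5][O+:9]=[C:2](c1ccoc1)c1ccoc1`, which bears C2, O5 and O9, and partner B is `[OH:6]CC(F)F`, which bears O6 and H6.

Start with partner A. It has two five-membered furan rings, and each ring holds one oxygen. Both rings are attached to C2, and C2 is doubly bonded to O9, which carries a formal positive charge. O9 is bonded to O5, which carries a formal negative charge. Partner B is a small alcohol: O6 holds H6 and stands on a methylene end, and the carbon next door carries two fluorines.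

Comparing the two sides, two bonds have to form, C2-O6 and O5-H6, and one has to break, O6-H6. C2-O9 drops to a single bond. In the product, C2 carries both rings, O6 and O9, the former H6 is bonded to O5, and the formal charges are gone. That leaves plain questions. Does H6 leave O6 while O6 is still out of reach of C2? Does O6 attack C2 with its hydrogen still on it? Which partner hands charge to the other? What does it cost to bend each one into shape?

Take the transition state. The optimised structure has lengths of 2.23 Å for C2-O6 and 1.20 Å for O5-H6 and 1.24 Å for O6-H6 at the transition state. The path opens with an O6-H6 distance of 0.99 Å at the reactant end of the path. It closes with a C2-O6 distance of 1.42 Å at the product end of the path and an O5-H6 distance of 0.98 Å.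

How far has each bond come? The charges are IAO charges and the bond orders are of Wiberg's kind, in the IAO basis, at B3LYP-D3(BJ)/def2-SVP. O6-H6 stands at 43% of its change in bond order at the transition state, and O5-H6 stands at 45% of its change in bond order. At the transition state, O5-H6 and O6-H6 are about equally far along. The third bond to check is the new carbon-oxygen bond: C2-O6 stands at 22% of its change in bond order at the transition state. The old double bond on C2 appears as C2-O9 with a bond order of 1.25. The three forming and breaking bonds have made 37% of their change in bond order on average, and the transition state is early.

On the sequence, along the path O6-H6 changes before C2-O6, and along the path O5-H6 changes before C2-O6. Along the path O5-H6 and O6-H6 change together, and the path runs in one stage.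

Turning to charge, partner A has given up 0.12 e of charge at the transition state, and partner B has taken up 0.12 e of charge at the transition state.

Now the energies. Unless the sentence names something else, read every energy as free energy (harmonic, 1 M) at ωB97X-D/def2-TZVP on geometries from B3LYP-D3(BJ)/def2-SVP in the gas phase and every barrier as measured from the complex of the two partners. What does the bending cost? The electronic distortion energy of partner B at B3LYP-D3(BJ)/def2-SVP in the gas phase, 28.3 kcal/mol, is larger than that of partner A, 16.3 kcal/mol. Next comes an electronic interaction energy of -49.3 kcal/mol between the two distorted partners at the transition state at B3LYP-D3(BJ)/def2-SVP in the gas phase.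

How high is the climb from the complex? The path crosses a 15.0 kcal/mol barrier above the complex of the two partners, in free energy (harmonic, 1 M) at ωB97X-D/def2-TZVP//B3LYP-D3(BJ)/def2-SVP in the gas phase. And where does the step end? It closes with a reaction energy that comes to -14.5 kcal/mol between the minima at the two ends of the path, in free energy (harmonic, 1 M) at ωB97X-D/def2-TZVP//B3LYP-D3(BJ)/def2-SVP in the gas phase.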